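`C[S:2]C.CC[C@@H:3](C)[Cl:4]`

The sulfur atom S2 of `CSC` carries two methyl groups. The carbon atom C3 of `CC[C@@H:3](C)[Cl:4]` carries an ethyl group, a methyl group, a hydrogen and the chlorine atom Cl4. It is a secondary carbon and a stereocentre. The step as drawn is `C[S:2]C.CC[C@@H:3](C)[Cl:4]>>CC[C@H:3](C)[S+:2](C)C.[Cl-:4]`. As drawn, from left to right, this step is a bimolecular alkylation of a sulfide by an alkyl halide to a sulfonium salt. Two bonds change: S2-C3 forms and C3-Cl4 breaks. Both molecules on the left are neutral, while the right side holds a formal positive charge on S2 and a chloride anion. With S2 in the place of Cl4, the drawn configuration at C3 is inverted.

The forecaster judged the dialkyl sulfide a weak-to-moderate nucleophile. It reasoned that a secondary centre would raise the barrier above that of a methyl or primary halide. The forecaster thought chloride a decent leaving group and no excellent one. It expected the barrier to reflect these three features. Converting two neutral molecules into a cation and an anion should cost energy even in a polar medium. The forecaster argued that the continuum would recover only part of that cost. It assumed that the new carbon-sulfur bond would be weaker than the carbon-chlorine bond it replaced. The step should therefore lie clearly uphill in electronic energy.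

What the climb costs needs a stated convention: barriers are counted from the separated molecules; unless something else is named they are given in electronic energy, in a conductor-like polarizable continuum model of acetonitrile, at ωB97M-V/def2-TZVP//B3LYP-D3(BJ)/ma-def2-SVP (with p functions on hydrogen); the geometries were optimised in that medium too. For the saddle point between the two sides, the calculation finds a barrier in electronic energy above the separated molecules at ωB97M-V/def2-TZVP//B3LYP-D3(BJ)/ma-def2-SVP (with p functions on hydrogen) in a conductor-like polarizable continuum model of acetonitrile that comes to 22.4 kcal/mol. On that climb, the blind forecast of 30.0 kcal/mol for the barrier in electronic energy above the separated molecules at ωB97M-V/def2-TZVP//B3LYP-D3(BJ)/ma-def2-SVP (with p functions on hydrogen) in a conductor-like polarizable continuum model of acetonitrile came out 7.6 kcal/mol too high.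

The separated molecules are one possible zero, and the complex of the two partners is a second. The second zero brings a barrier in electronic energy above the complex of the two partners at ωB97M-V/def2-TZVP//B3LYP-D3(BJ)/ma-def2-SVP (with p functions on hydrogen) in a conductor-like polarizable continuum model of acetonitrile that comes to 25.6 kcal/mol. The distance between the two zeros has a number of its own: counted from the complex of the two partners the barrier in electronic energy at B3LYP-D3(BJ)/ma-def2-SVP (with p functions on hydrogen) in a conductor-like polarizable continuum model of acetonitrile is 3.8 kcal/mol higher than counted from the separated molecules. Keep basis-set superposition in mind: with a double-zeta basis, partners that sit close use each other's basis functions, so the complex and the saddle point both come out a few kcal/mol too low relative to the separated molecules.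

The next question is what the level of theory does to one and the same saddle point. With the saddle point and the minima on both sides kept as optimised at B3LYP-D3(BJ)/ma-def2-SVP (with p functions on hydrogen), the barrier in electronic energy above the separated molecules in a conductor-like polarizable continuum model of acetonitrile comes to 13.1 kcal/mol at B3LYP-D3(BJ)/ma-def2-SVP (with p functions on hydrogen), 23.3 kcal/mol at M06-2X/def2-TZVP, 20.6 kcal/mol at PBE0-D3(BJ)/def2-TZVP and 22.4 kcal/mol at ωB97M-V/def2-TZVP.

The remaining question is where the step leads. The step has a reaction energy of 0.1 kcal/mol in electronic energy between the separate, relaxed molecules of the two sides at ωB97M-V/def2-TZVP//B3LYP-D3(BJ)/ma-def2-SVP (with p functions on hydrogen) in a conductor-like polarizable continuum model of acetonitrile. The blind forecast of 12.0 kcal/mol for the reaction energy in electronic energy between the separate, relaxed molecules of the two sides at ωB97M-V/def2-TZVP//B3LYP-D3(BJ)/ma-def2-SVP (with p functions on hydrogen) in a conductor-like polarizable continuum model of acetonitrile came out 11.9 kcal/mol too high. The path has a reaction energy of -2.1 kcal/mol in electronic energy between the minima at the two ends of the path at ωB97M-V/def2-TZVP//B3LYP-D3(BJ)/ma-def2-SVP (with p functions on hydrogen) in a conductor-like polarizable continuum model of acetonitrile. The path also has a reaction energy of -6.1 kcal/mol in electronic energy between the minima at the two ends of the path at B3LYP-D3(BJ)/ma-def2-SVP (with p functions on hydrogen) in a conductor-like polarizable continuum model of acetonitrile.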